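How far does the barrier of the step `N[C:3](=O)[C:7](N)(N)[C-:5]=[NH2+:8]>>N[C:3](=O)[C:5]([NH2:8])=[C:7](N)N` move between two kinds of calculation, and what do I allow for on a next step of its kind?

C3-C5 has to form and C3-C7 has to break, both within the one molecule `NC(=O)C(N)(N)[C-]=[NH2+]`. In this step a carbon-carbon bond forms, a carbon-carbon bond breaks, a carbon-carbon single bond becomes a double bond and a carbon-nitrogen double bond becomes a single bond; the steps of its class, steps that start from one molecule, taken from a public data set and computed anew, all share this pattern of bonds between the same elements. In the steps of one class the same bonds change and the same ones share an atom; the members have at most 10 non-hydrogen atoms.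

Now take the reactant atom by atom. C7 is a saturated carbon with four neighbours: two amino groups, the carbonyl carbon C3 and the carbon C5. C3 belongs to a primary amide group, with its oxygen and its amino group attached, and its remaining bond runs to C7. C5 is drawn with two neighbours, C7 and N8, and carries no hydrogen; it bears the formal negative charge. N8 bears two hydrogens and the formal positive charge, and a double bond joins it to C5. The molecule is neutral overall, with its two charges on neighbouring atoms. In the step, the amide carbon C3 leaves C7 and attaches to C5, C5-N8 drops to a single bond and C5-C7 rises to a double bond. At the saddle point C3, C5 and C7 form a three-membered ring, and N8 lies outside it. The product is new in its carbon-carbon double bond and in having no formal charges: C5 now bears the amide group and N8 as an amino group, and C7 bears two amino groups.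

Barriers from the minimum at the reactant end of the path, in electronic energy, in the gas phase, on geometries optimised at B3LYP-D3(BJ)/def2-SVP. 19.7 kcal/mol at B3LYP-D3(BJ)/def2-SVP, 22.4 kcal/mol at ωB97M-V/def2-TZVP: this step's barrier moves by +2.7 kcal/mol between the two. In its class, 137 steps computed alike, the same change comes to +3.5 kcal/mol in the median and to between +1.8 kcal/mol and +5.4 kcal/mol in eight of ten: this step lies inside that span. Take the barrier at B3LYP-D3(BJ)/def2-SVP of a next step computed alike and add the median of its class; the barrier at ωB97M-V/def2-TZVP should lie within 1.9 kcal/mol of that: of the steps counted, eight of ten or more bear that out. Taken as it is, this step's barrier at B3LYP-D3(BJ)/def2-SVP misses the one at ωB97M-V/def2-TZVP by 2.7 kcal/mol; with the median added the sum reads 23.2 kcal/mol and misses by 0.8 kcal/mol: within the allowance. This step is one of the 137 steps counted.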